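Both reactions start from the same alkyne, `C[C:8]#[C:4]c1ccoc1`, in which C4 bears the furan ring and C8 the methyl group. Both end in a ring of five atoms, closed through the same two new bonds, here as drawn for the dimethylcarbamoyl member: `CN(C)C(=O)[CH:5]=[N+:9]=[N-:6].C[C:8]#[C:4]c1ccoc1>>CN(C)C(=O)[C@@H:5]1[N:9]=[N:6][C:8](C)=[C:4]1c1ccoc1`. C5-C4 forms and N6-C8 forms, while C5-N9, double in the reactant, is a single bond in the product, and C4-C8, triple in the alkyne, is a double bond there.

One group differs. `CN(C)C(=O)[CH:5]=[N+:9]=[N-:6]` carries a dimethylcarbamoyl group on C5, and `[N-:6]=[N+:9]=[CH:5]c1ccc(Cl)cc1` carries a 4-chlorophenyl group in that position. The varied group thus sits directly on an atom that gains a bond, while N6, the other reacting end of that partner, lies two bonds away from C5. What does this exchange do to the height of the barrier? What does it do to the two new bonds, and to the charge on C5?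

For all energies below, the setting, unless another is named: electronic energy, ωB97M-V/def2-TZVP//B3LYP-D3(BJ)/def2-SVP, the gas phase, with a barrier measured from the separated molecules. From the dimethylcarbamoyl member to the 4-chlorophenyl member the barrier in electronic energy above the separated molecules at ωB97M-V/def2-TZVP//B3LYP-D3(BJ)/def2-SVP in the gas phase goes down by 3.7 kcal/mol, from 21.0 kcal/mol to 17.3 kcal/mol.

Now the transition states. In each member the reacting atoms form a ring of five atoms there, and the carbonyl group on C5 of the dimethylcarbamoyl member is s-trans. By bond order is meant the Wiberg bond order in the IAO basis, by charge the IAO charge, at B3LYP-D3(BJ)/def2-SVP. The transition state is early in both members.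

C5 carries the changed group, and C5-C4 is the bond to ask about next, then N6-C8. How far has each come in the two members, and what charges do N6 and C4 carry? The two members are about the same in the share of its change in bond order that C5-C4 has made, the share of its change in bond order that N6-C8 has made, the charge on N6 and the charge on C4, all at the transition state.

On the atom that carries the changed group, the charge on C5 at the transition state of the 4-chlorophenyl member, -0.11 e, is more positive than that at the transition state of the dimethylcarbamoyl member, -0.19 e. Turning to C8, the calculation finds a charge of -0.06 e on C8 at the transition state of the dimethylcarbamoyl member, beside a charge of -0.04 e on C8 at the transition state of the 4-chlorophenyl member.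

Where does each step end? The second product, `C[C:8]1=[C:4](c2ccoc2)[C@H:5](c2ccc(Cl)cc2)[N:9]=[N:6]1`, holds the same ring as the first, with the 4-chlorophenyl group on C5. The reaction energy in electronic energy between the separate, relaxed molecules of the two sides at ωB97M-V/def2-TZVP//B3LYP-D3(BJ)/def2-SVP in the gas phase for the 4-chlorophenyl member, -53.8 kcal/mol, is lower than that for the dimethylcarbamoyl member, -51.7 kcal/mol.

One comparison remains for the barriers themselves: the barrier in electronic energy above the separated molecules at B3LYP-D3(BJ)/def2-SVP in the gas phase for the 4-chlorophenyl member, 14.0 kcal/mol, is lower than that for the dimethylcarbamoyl member, 15.6 kcal/mol.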